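`Cc1ccc([N:1]=[N+:8]=[N-:6])cc1.C[C:3]1=[CH:4]C1`

Two bonds have to be made: N1-C3 forms and N6-C4 forms. No bond is broken outright. The partners are the aryl azide `Cc1ccc([N:1]=[N+:8]=[N-:6])cc1` and the methylcyclopropene `C[C:3]1=[CH:4]C1`, and what they give is the bicyclic product `Cc1ccc([N:1]2[N:8]=[N:6][C@H:4]3C[C@@:3]23C)cc1`.

What can be read off the drawings? N1 is the azide nitrogen that carries the tolyl ring, N8 is the central nitrogen with the formal positive charge, and N6 is the terminal nitrogen with the formal negative charge. In the cyclopropene, C3 bears the methyl group and C4 bears a hydrogen; the two are joined by the double bond of the three-membered ring. In the product N1 is attached to C3 and N6 to C4, so a new five-membered ring has closed, and it shares the C3-C4 edge with the three-membered ring. C3-C4 drops to a single bond, and so does N1-N8. At the saddle point the reacting atoms N1, N8, N6, C4 and C3 form a ring of five atoms.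

Several things are open. How many stages does the path have? How high is the climb? Where on the path does the transition state lie? How far has each new bond come at the two ends of the stretch in which the bonds change?

Two conventions are needed to read what comes next. For the energies, energies are given in electronic energy at B3LYP-D3(BJ)/def2-SVP in the gas phase, unless something else is named, and a barrier is counted from the complex of the two partners. For the bonds, by bond order is meant the Wiberg bond order in the IAO basis, by charge the IAO charge.

The number of stages is the opening question, and the computed path settles it: the path runs in one stage.

Now the reactant end of the stretch. The things to look at are the two gaps between nitrogen and carbon, and what the energy is with the atoms standing there. In the calculation, at 2% of the stretch of the path in which the bonds change the electronic energy at B3LYP-D3(BJ)/def2-SVP in the gas phase is 10.0 kcal/mol above the complex of the two partners, with N1-C3 at 2.57 Å (bond order 0.06), N6-C4 at 2.55 Å (0.06).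

Next comes the top of the path. How high is it? The optimised saddle point stands for a barrier of 15.9 kcal/mol in electronic energy above the complex of the two partners at B3LYP-D3(BJ)/def2-SVP in the gas phase. On the same geometry the second method gives a barrier of 20.3 kcal/mol in electronic energy above the complex of the two partners at ωB97M-V/def2-TZVP//B3LYP-D3(BJ)/def2-SVP in the gas phase.

Where along the bond changes does this top lie? According to the computed path, the transition state comes at 30% of the stretch of the path in which the bonds change. Seen through the bonds themselves, judged by how far the bond changes have come, the transition state is early.

How do the five ring atoms stand at that place? There, at 30% of the stretch of the path in which the bonds change the electronic energy at B3LYP-D3(BJ)/def2-SVP in the gas phase is 15.9 kcal/mol above the complex of the two partners, with N1-C3 at 2.31 Å (bond order 0.22), N6-C4 at 2.19 Å (0.29).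

At what place does each new bond reach the midpoint of its change? For the bond at the methyl-bearing carbon, N1-C3 is half changed at 56% of the stretch of the path in which the bonds change. For the bond at the hydrogen-bearing carbon, N6-C4 is half changed at 46% of that stretch.

What remains is the product end of the stretch. The things to look at are again the two nitrogen-carbon distances, now edges of the new ring, their bond orders, and the energy relative to the complex. In the computed path, at 98% of the stretch of the path in which the bonds change the electronic energy at B3LYP-D3(BJ)/def2-SVP in the gas phase is 31.8 kcal/mol below the complex of the two partners, with N1-C3 at 1.61 Å (bond order 0.89), N6-C4 at 1.46 Å (1.02).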